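How high is the barrier for this step, and how much of that number belongs to the level of theory?

Start with the bonds in `C[C@:9]1(C=O)[CH2:8][CH:3]=[N:7]1>>C/[C:9](C=O)=[N:7]/[CH:3]=[CH2:8]`: the one bond that has to break is C8-C9. No pair of atoms that stood apart gets joined. The drawn bonds around the ring change their order. C3-N7 drops to a single bond. C8-C3 rises to a double bond, and N7-C9 rises to a double bond.

Now read the two ends of the step. The reactant has a ring of four atoms, C9, C8, C3 and N7, and C9 carries a methyl group and an aldehyde group. In the product the ring is gone: N7 stands in an open chain between C9 and C3, and C8 is a methylene end.

As drawn, from left to right, this step is a four-electron ring opening of a 1-azetine.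

The saddle point and the minima on both sides were optimised at B3LYP-D3(BJ)/def2-SVP. In the transition state, the aldehyde's carbonyl group is s-trans to the forming N7-C9 double bond. Every other level you meet here is a single point on those geometries: the atoms stay where that optimisation put them, and only the energy is worked out anew.

Two questions stand open. What are the barrier and the reaction energy? And what becomes of both numbers when the level changes on the same structures?

Unless something else is named, an energy here is an electronic energy at B3LYP-D3(BJ)/def2-SVP in the gas phase and a barrier is counted from the reactant at its lowest located minimum. For the geometry's own level, the calculation gives a barrier of 21.7 kcal/mol above the reactant at its lowest located minimum, in electronic energy at B3LYP-D3(BJ)/def2-SVP in the gas phase. The step also comes with a -8.5 kcal/mol reaction energy between the reactant and the product, each at its lowest located minimum, in electronic energy at B3LYP-D3(BJ)/def2-SVP in the gas phase.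

Now the other levels, taken by name. The next three carry one name with three basis sets, so we go through them one basis set after another.

The single point that opens this series yields a barrier of 26.6 kcal/mol above the reactant at its lowest located minimum, in electronic energy at M06-2X/6-31G(d)//B3LYP-D3(BJ)/def2-SVP in the gas phase. Alongside it stands a -3.0 kcal/mol reaction energy between the reactant and the product, each at its lowest located minimum, in electronic energy at M06-2X/6-31G(d)//B3LYP-D3(BJ)/def2-SVP in the gas phase. In electronic energy in the gas phase, the change from B3LYP-D3(BJ)/def2-SVP to M06-2X/6-31G(d)//B3LYP-D3(BJ)/def2-SVP raises the barrier, counted from the reactant at its lowest located minimum, by 4.9 kcal/mol.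

Next in the series, the calculation has a barrier of 25.8 kcal/mol above the reactant at its lowest located minimum, in electronic energy at M06-2X/6-311+G(d,p)//B3LYP-D3(BJ)/def2-SVP in the gas phase. With it comes a -3.7 kcal/mol reaction energy between the reactant and the product, each at its lowest located minimum, in electronic energy at M06-2X/6-311+G(d,p)//B3LYP-D3(BJ)/def2-SVP in the gas phase. In electronic energy in the gas phase, the change from B3LYP-D3(BJ)/def2-SVP to M06-2X/6-311+G(d,p)//B3LYP-D3(BJ)/def2-SVP raises the barrier, counted from the reactant at its lowest located minimum, by 4.1 kcal/mol.

The series closes with a barrier of 25.4 kcal/mol above the reactant at its lowest located minimum, in electronic energy at M06-2X/def2-TZVP//B3LYP-D3(BJ)/def2-SVP in the gas phase. Its partner for the whole step is a -4.8 kcal/mol reaction energy between the reactant and the product, each at its lowest located minimum, in electronic energy at M06-2X/def2-TZVP//B3LYP-D3(BJ)/def2-SVP in the gas phase. In electronic energy in the gas phase, the change from B3LYP-D3(BJ)/def2-SVP to M06-2X/def2-TZVP//B3LYP-D3(BJ)/def2-SVP raises the barrier, counted from the reactant at its lowest located minimum, by 3.7 kcal/mol.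

Two levels remain, each with a name of its own. One of them offers a barrier of 22.8 kcal/mol above the reactant at its lowest located minimum, in electronic energy at PBE0-D3(BJ)/def2-TZVP//B3LYP-D3(BJ)/def2-SVP in the gas phase. Beside that barrier stands a -3.9 kcal/mol reaction energy between the reactant and the product, each at its lowest located minimum, in electronic energy at PBE0-D3(BJ)/def2-TZVP//B3LYP-D3(BJ)/def2-SVP in the gas phase. In electronic energy in the gas phase, the change from B3LYP-D3(BJ)/def2-SVP to PBE0-D3(BJ)/def2-TZVP//B3LYP-D3(BJ)/def2-SVP raises the barrier, counted from the reactant at its lowest located minimum, by 1.1 kcal/mol.

The remaining single point offers a barrier of 27.4 kcal/mol above the reactant at its lowest located minimum, in electronic energy at ωB97X-D/def2-SVP//B3LYP-D3(BJ)/def2-SVP in the gas phase. Beside it stands a -2.6 kcal/mol reaction energy between the reactant and the product, each at its lowest located minimum, in electronic energy at ωB97X-D/def2-SVP//B3LYP-D3(BJ)/def2-SVP in the gas phase. In electronic energy in the gas phase, the change from B3LYP-D3(BJ)/def2-SVP to ωB97X-D/def2-SVP//B3LYP-D3(BJ)/def2-SVP raises the barrier, counted from the reactant at its lowest located minimum, by 5.7 kcal/mol.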